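On one side, the alkyne `C[C:1]#[CH:3]` has a methyl group on C1 and one hydrogen on C3, and the triple bond joins these two carbons. On the other side, `c1cncc([S:2][OH:9])c1` has S2 attached directly to a pyridine ring, at the ring carbon one atom removed from the ring nitrogen; S2 also bears O9, and O9 bears H9. The product as drawn is `C[C:1](=[CH2:3])[S@@:2](c1cccnc1)=[O:9]`. As drawn, from left to right, this step is a syn addition of a sulfenic acid to an alkyne over five centres, giving the vinyl sulfoxide.

Two bonds form, C3-H9 and C1-S2, and one breaks, O9-H9. The two alkyne carbons take different partners: C3 receives the hydrogen from O9, and C1, the carbon with the methyl group, receives the sulfur. C3-C1 is drawn triple on the left and double on the right. The sulfur-oxygen bond is drawn single on the left and double on the right. In the product, C3 is a methylene end, C1 bears the methyl group and S2, and S2 bears the pyridine ring, C1 and O9, with its configuration drawn as defined. O9 carries no hydrogen.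

The class here is one where two molecules meet at the saddle point; the barriers stand above the separated molecules, and B3LYP-D3(BJ)/def2-SVP supplied energies, geometries and harmonic frequencies, for ideal gases at 298.15 K, 1 atm each. The Gibbs free energy of activation is the electronic barrier plus the changes in zero-point energy and thermal enthalpy, plus the entropy term, which is minus the temperature times the change in entropy. The correction of +9.8 kcal/mol carries this step's electronic barrier, 7.0 kcal/mol, to the barrier in free energy, 16.8 kcal/mol. Taken alone the entropy term amounts to +12.2 kcal/mol; joining two freely moving molecules into one unit at the saddle point trades translation and rotation for vibration. The median of the corrections over 338 counted steps of this class is +10.7 kcal/mol; between +9.4 kcal/mol and +12.2 kcal/mol lie four of five; the step told here lies inside that range. The rule to carry over: electronic barrier plus 10.7 kcal/mol gives the barrier in free energy, within 1.5 kcal/mol for at least four in five counted steps. Tried on this step: 7.0 kcal/mol and 10.7 kcal/mol add up to 17.7 kcal/mol; the calculation gives 16.8 kcal/mol: 0.9 kcal/mol off, inside the margin.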